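`CC[C:7]1=[CH:5][CH2:3][C:1](=[O:4])[C@@H:2]1C>>CC/[C:7]([CH:5]=[CH2:3])=[CH:2]\C.[C-:1]#[O+:4]`

`CC(C)[C:7]1=[CH:5][CH2:3][C:1](=[O:4])[C@@H:2]1C>>CC(C)/[C:7]([CH:5]=[CH2:3])=[CH:2]\C.[C-:1]#[O+:4]`

The two reactions shown share their class: either one, taken from left to right as drawn, is a cheletropic loss of carbon monoxide from a cyclic ketone to a diene.

The ethyl member and the isopropyl member share the same reacting core. On the left-hand side of each stands a single molecule, a five-membered cyclic ketone with one ring double bond and a methyl group on a ring carbon beside the carbonyl. On the right-hand side of each stand two molecules, an open-chain diene and carbon monoxide. The ring atoms are C1, C2, C3, C5 and C7, and C1 carries O4. C3-C1 and C2-C1 break. On the right-hand side, C1 and O4 stand alone as carbon monoxide, drawn with a triple bond between them, a negative formal charge on C1 and a positive one on O4. Among the carbons left behind, C3-C5 rises to a double bond, C7-C2 rises to a double bond, and C5-C7 drops to a single bond. The diene runs C3, C5, C7, C2. The one change between the members is the group on C7: ethyl in the ethyl member, isopropyl in the isopropyl member. That group sits directly on an atom whose bonds change, a ring carbon on the left-hand side and an inner carbon of the diene on the right-hand side.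

The four numbers rest on the structures optimised at B3LYP-D3(BJ)/def2-SVP, on which the harmonic frequencies are computed at the same level; lower means further towards the negative; at 1.0 kcal/mol or less apart, two reaction energies are too close to call; the four reaction energies are computed at B3LYP-D3(BJ)/def2-SVP for the gas phase; a reaction energy is, for both members, the difference between the separate, relaxed molecules of the two sides, left-hand side subtracted from right-hand side; the conditions behind a free energy are an ideal gas at 1 atm for each molecule, and 298.15 K; one molecule ends as two in both reactions: translation and rotation are gained at the cost of vibration, a gain of entropy that the free energy counts and the electronic energy does not.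

For the reaction energy in electronic energy the calculation returns 30.0 kcal/mol for the ethyl member and 33.0 kcal/mol for the isopropyl member; the two differ by 3.0 kcal/mol, with the ethyl member the lower.

In free energy the reaction energy of the ethyl member is 14.8 kcal/mol and that of the isopropyl member 17.7 kcal/mol; the difference comes to 2.9 kcal/mol, and the lower value belongs to the ethyl member.

Subtracting the ethyl member's reaction energy from the isopropyl member's gives the energy of a formal exchange: the isopropyl member's reaction forwards, the ethyl member's backwards.

From electronic energy to free energy, -15.2 kcal/mol is the shift of the ethyl member's reaction energy and -15.3 kcal/mol that of the isopropyl member's; the difference reads +3.0 kcal/mol in electronic energy and +2.9 kcal/mol in free energy and so changes by 0.1 kcal/mol.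

For 320 pairs from 264 reactions of the class, this change of the kind of energy shifts a reaction energy by 14.8 kcal/mol and the difference within a pair by 0.3 kcal/mol, median sizes; in eight pairs out of ten the difference changes by at most 0.7 kcal/mol; a lower member can be named in electronic energy in 192 pairs: in free energy the same member is lower in 163, the other in none, and the call is too close in 29; that count includes this pair.

For one more pair from the class, the difference in electronic energy serves as the estimate in free energy, to within 0.7 kcal/mol eight times out of ten; of the 192 ranked pairs the ranking survives in 163; the 0.3 kcal/mol of a difference compares with 14.8 kcal/mol for a reaction energy on its own: at least double; the accuracy of the harmonic treatment is not what these counts test.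

This pair: a change of 0.1 kcal/mol in the difference, within the 0.7 kcal/mol that covers eight pairs in ten; the ranking is the same both times: the ethyl member lies lower in electronic energy and in free energy.

How often such an estimate holds was counted on some computed cases of the class; for further cases it may hold less often.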